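Each of the three nitrogens in `C/[N:5]=[N+:9](\C)[N-:1]C` carries one methyl group: N5 at one end of the chain, N9 in the middle, N1 at the other end. As drawn, N5 is double-bonded to N9, N9 holds the formal plus charge and N1 the formal minus charge. The other partner, `c1coc([C:3]#[CH:2])n1`, has a carbon-carbon triple bond with two different ends. C2 bears one hydrogen, and C3 bears an oxazole ring, joined through the ring carbon that lies between the ring oxygen and the ring nitrogen.

Set the two side by side and the whole change can be written down: `C/[N:5]=[N+:9](\C)[N-:1]C.c1coc([C:3]#[CH:2])n1>>C[N:5]1[N:9](C)[N:1](C)[C:3](c2ncco2)=[CH:2]1`. The two ends of the nitrogen chain go onto the two ends of the triple bond, N5 onto C2 and N1 onto C3. Both chain ends carry the same group, methyl, so the two ways of joining them to the alkyne give one and the same product as drawn. In `C[N:5]1[CH:2]=[C:3](c2ncco2)[N:1](C)[N:9]1C`, the atoms N5, N9, N1, C3 and C2 make up a five-membered ring, with a methyl group on each nitrogen, the hydrogen on C2 and the oxazole ring on C3. The formal charges of the chain are gone, and the oxazole ring is drawn the same on both sides. N9-N1 is drawn single on both sides. No atom is lost: the product is the two partners added to one another. At the transition state, the reacting atoms form a ring of five atoms. What remains to ask is how high the barrier to that ring is.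

Each number in a solvent rests on single points at the gas-phase geometries, in electronic energy at B3LYP-D3(BJ)/def2-SVP, and is set against the gas phase; the barrier is counted from the complex of the two partners; up to 0.5 kcal/mol counts as about the same. The calculation finds a barrier of 19.1 kcal/mol in the gas phase. In the conductor-like model acetonitrile lowers the barrier by 0.2 kcal/mol and toluene leaves it unchanged to the tenth of a kcal/mol: both count as about the same as in the gas phase. In SMD acetonitrile lowers the barrier by 0.4 kcal/mol and toluene lowers it by 0.3 kcal/mol: both count as about the same as in the gas phase. Which of the two continuum models is used, the conductor-like one or SMD, moves the barrier by no more than 0.5 kcal/mol for either solvent. Charges are IAO charges. The labelled atoms are the three chain nitrogens N5, N9 and N1 and the two alkyne carbons C2 and C3; at them N5-C2 and N1-C3 form, N5-N9 drops to a single bond, and C2-C3 goes from the drawn triple bond to a double bond. Signs aside, the labelled atoms bear 0.23 e less charge at the transition state than at the reactant end of the path. Take 100 steps computed alike whose labelled atoms bear over 0.10 e less charge, signs aside, at the transition state: acetonitrile in the conductor-like model lowers the barrier in 31 of them, leaves it about the same in 35 and raises it in 34; this step is among the 35 with about the same barrier; in SMD acetonitrile leaves this step's barrier about the same.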